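`C[C@H:8]1[CH2:1][CH:9]=[N:6]1`

A methyl group sits on C8 of the ring, next to the ring nitrogen N6, and hydrogen is all that the other ring carbons carry. The reaction as drawn is `C[C@H:8]1[CH2:1][CH:9]=[N:6]1>>C/[CH:8]=[N:6]\[CH:9]=[CH2:1]`. As drawn, from left to right, this step is a four-electron ring opening of a 1-azetine. The ring of the reactant has four atoms, C8, C1, C9 and N6 in that sequence. It holds one double bond, C9-N6, and three single bonds, C1-C8, C1-C9 and N6-C8. C8 bears the methyl group and one hydrogen, and it is the one stereocentre of the reactant. C1 is a methylene carbon set between C8 and C9. C9 bears one hydrogen, and N6 bears none. The methyl group therefore stands on one end of C1-C8 and on one end of N6-C8, and on neither end of C1-C9 or C9-N6. Every ring bond changes in this step. C1-C8 breaks, and with that the ring is open. C1-C9 rises to a double bond. N6-C8 rises to a double bond. C9-N6 drops to a single bond. No bond forms between atoms that were unbonded in the reactant, and no hydrogen changes its atom. New in the product is an open chain with two double bonds, one on each side of N6: C8 now bears the methyl group, one hydrogen and its double bond to N6, the stereocentre is gone, and C1 is a terminal methylene end. The N6-C8 double bond is drawn with the methyl group and C9 on the same side. Counted from the reactant at its lowest located minimum; in this class one molecule passes through the saddle point; all at B3LYP-D3(BJ)/def2-SVP in the gas phase, the geometries and harmonic frequencies too. The energy that vibrations keep at absolute zero, the zero-point energy, differs between starting point and saddle point: that difference is added. This reaction's barrier: 37.5 kcal/mol in electronic energy, 35.8 kcal/mol with zero-point energy; the correction is -1.7 kcal/mol. Four in five of 329 counted reactions of the class show a correction from -2.1 kcal/mol to -1.5 kcal/mol, median -1.8 kcal/mol. What to try on a further reaction of the class: take off 1.8 kcal/mol, allow a margin of 0.3 kcal/mol; at least four cases in five stayed inside that. For this reaction the median correction gives 35.7 kcal/mol, the computed barrier 35.8 kcal/mol: a gap of 0.1 kcal/mol, inside the margin.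

How often such an estimate holds was counted on some computed cases of the class; for further cases it may hold less often.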